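Take the bonds that have to be made and broken in `c1ccc(O[C@H:3]2[CH:8]=[CH:9][O:5]2)cc1>>c1ccc(O/[CH:3]=[CH:8]/[CH:9]=[O:5])cc1`. What do you see, reading from left to right? O5-C3 breaks. It is the one bond drawn as lost, and no atom takes on a new partner. Everything else is a change of order: O5-C9 rises to a double bond, C8-C3 rises to a double bond, and C9-C8 drops to a single bond. On the left, C3, C8, C9 and O5 make a four-membered ring, with the phenoxy group on C3. On the right that ring is open, and the phenoxy group is still on C3, now at one end of a chain that finishes in O5. As drawn, from left to right, this step is a four-electron ring opening of a 2H-oxete.

Where do the structures come from? The saddle point and the minima on both sides were optimised at B3LYP-D3(BJ)/def2-SVP, in gas phase. Every other level you meet in this case is a single point on those same structures. That leaves you three questions. How high is the barrier at each level? What reaction energy does each level give? And how far does each barrier stand from the one at the geometry's own level?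

Before any number, you need the convention: unless something else is named, an energy here is an electronic energy at B3LYP-D3(BJ)/def2-SVP in the gas phase, and a barrier is counted from the reactant at its lowest located minimum. Start with the home level, where the step has a barrier of 11.0 kcal/mol in electronic energy above the reactant at its lowest located minimum at B3LYP-D3(BJ)/def2-SVP in the gas phase. Now keep the structures and change the level. The next single point brings a barrier of 12.3 kcal/mol in electronic energy above the reactant at its lowest located minimum at B3LYP/def2-SVP//B3LYP-D3(BJ)/def2-SVP in the gas phase. The third one brings a barrier of 13.8 kcal/mol in electronic energy above the reactant at its lowest located minimum at ωB97X-D/6-311+G(d,p)//B3LYP-D3(BJ)/def2-SVP in the gas phase.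

What about the two ends of the step? Take the levels in the same order. The first entry for you is a reaction energy of -29.8 kcal/mol in electronic energy between the separate, relaxed molecules of the two sides at B3LYP-D3(BJ)/def2-SVP in the gas phase. Next comes a reaction energy of -29.9 kcal/mol in electronic energy between the separate, relaxed molecules of the two sides at B3LYP/def2-SVP//B3LYP-D3(BJ)/def2-SVP in the gas phase. The last entry is a reaction energy of -26.4 kcal/mol in electronic energy between the separate, relaxed molecules of the two sides at ωB97X-D/6-311+G(d,p)//B3LYP-D3(BJ)/def2-SVP in the gas phase.

Now return to the barrier and measure each single point against the geometry's own level. Begin with the nearer name: going from B3LYP-D3(BJ)/def2-SVP to B3LYP/def2-SVP//B3LYP-D3(BJ)/def2-SVP, in electronic energy in the gas phase, raises the barrier, counted from the reactant at its lowest located minimum, by 1.3 kcal/mol. And for the remaining level, going from B3LYP-D3(BJ)/def2-SVP to ωB97X-D/6-311+G(d,p)//B3LYP-D3(BJ)/def2-SVP, in electronic energy in the gas phase, raises the barrier, counted from the reactant at its lowest located minimum, by 2.9 kcal/mol.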